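Which carbon of `FC(F)(F)C[C:5]#[CH:2]` ends up bonded to which carbon of `c1ccc([C:8]#[N+:6][CH2-:4])cc1`, and can a calculation tell the two pairings apart at all?

Start with what the drawings settle. The molecule with the phenyl ring offers a chain of three atoms: C8, which carries the ring, then N6, with a formal positive charge, then C4, a methylene end with a formal negative charge. The other molecule offers a triple bond between C5, which carries a methylene group with the trifluoromethyl group on it, and C2, which carries a hydrogen. Each end of the chain has to reach a carbon of that triple bond. Either way the product holds a five-membered ring.

What the drawings leave open is the pairing. On the substituted carbon at substituted carbon path, `c1ccc([C:8]#[N+:6][CH2-:4])cc1.FC(F)(F)C[C:5]#[CH:2]>>FC(F)(F)C[C:5]1=[CH:2][CH2:4][N:6]=[C:8]1c1ccccc1`, C8-C5 forms and C4-C2 forms, and the product is `FC(F)(F)CC1=CCN=C1c1ccccc1`. On the substituted carbon at unsubstituted carbon path, `c1ccc([C:8]#[N+:6][CH2-:4])cc1.FC(F)(F)C[C:5]#[CH:2]>>FC(F)(F)C[C:5]1=[CH:2][C:8](c2ccccc2)=[N:6][CH2:4]1`, C8-C2 forms and C4-C5 forms, and the product is `FC(F)(F)C[C:5]1=[CH:2][C:8](c2ccccc2)=[N:6][CH2:4]1`. In both products C5-C2 and C8-N6 are drawn as double bonds.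

A sceptic needs three answers before saying anything about this fork. How far have the new bonds come at each transition state? What barrier goes with each path? And does anything in the transition states themselves tell the paths apart?

Progress along a bond needs a yardstick, and by bond order is meant the Wiberg bond order in the IAO basis, at B3LYP-D3(BJ)/def2-SVP. Take the pairing of C8 with C5. C8-C5 has covered 18% of the way to its product bond order at the transition state of the substituted carbon at substituted carbon path, and C4-C2 has covered 21% of the way to its product bond order. Now put the identical question to the pairing of C8 with C2. C8-C2 has covered 18% of the way to its product bond order at the transition state of the substituted carbon at unsubstituted carbon path, and C4-C5 has covered 18% of the way to its product bond order.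

Shares of bond order describe structures, and the question of height needs a convention of its own: barriers are counted from the separated molecules; unless something else is named they are given in electronic energy, in the gas phase, at ωB97M-V/def2-TZVP//B3LYP-D3(BJ)/def2-SVP. On that footing, the barrier in electronic energy above the separated molecules at ωB97M-V/def2-TZVP//B3LYP-D3(BJ)/def2-SVP in the gas phase on the substituted carbon at substituted carbon path, 6.8 kcal/mol, and that on the substituted carbon at unsubstituted carbon path, 7.4 kcal/mol, are about the same. A sceptic wants the gap as a single figure: the barrier in electronic energy above the separated molecules at ωB97M-V/def2-TZVP//B3LYP-D3(BJ)/def2-SVP in the gas phase of the substituted carbon at unsubstituted carbon path and that of the substituted carbon at substituted carbon path lie 0.6 kcal/mol apart, which counts as about the same. Can that gap carry a verdict? The substituted carbon at substituted carbon path and the substituted carbon at unsubstituted carbon path lie too close to name a winner.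

Do the transition states differ in how much of the bond making is done? The mean share of their change in bond order that the two forming bonds have made at the transition state of the substituted carbon at substituted carbon path, 19%, and that at the transition state of the substituted carbon at unsubstituted carbon path, 18%, are about the same. Where do they stand along their paths? The transition state is early in both paths. Inside each pair, is one bond out in front? C4-C2 and C8-C5 are about equally far along at the transition state of the substituted carbon at substituted carbon path, and C4-C5 and C8-C2 are about equally far along at the transition state of the substituted carbon at unsubstituted carbon path. Synchronicity puts one figure on that balance for each path: the synchronicity at the transition state of the substituted carbon at unsubstituted carbon path, 1.00, is larger than that at the transition state of the substituted carbon at substituted carbon path, 0.93. What about the products? The reaction energy in electronic energy between the separate, relaxed molecules of the two sides at ωB97M-V/def2-TZVP//B3LYP-D3(BJ)/def2-SVP in the gas phase on the substituted carbon at unsubstituted carbon path, -97.9 kcal/mol, is lower than that on the substituted carbon at substituted carbon path, -95.8 kcal/mol. And what of the barriers with the method used for the geometries? The barrier in electronic energy above the separated molecules at B3LYP-D3(BJ)/def2-SVP in the gas phase on the substituted carbon at substituted carbon path, 4.2 kcal/mol, and that on the substituted carbon at unsubstituted carbon path, 4.6 kcal/mol, are about the same.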